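In `CC(C)(C)O[C:7](/[CH:9]=[CH:5]\[CH:6]=[CH:8]\C)=[C:1]=O>>CC(C)(C)O[C:7]1=[CH:9][CH:5]=[CH:6][C@@H:8](C)[C:1]1=O` the one bond to be made is C1-C8, and each of the five other bonds that change keeps its two atoms joined and changes its order.

The step drawn here, read from left to right, is a six-electron ring closure of a dienylketene to a cyclohexa-2,4-dienone.

What does the reactant hold at its reacting atoms? C1 is the central carbon of the ketene unit, with a double bond to oxygen and a double bond to C7. C7 bears the tert-butoxy group through its oxygen, and a single bond joins C7 to C9. C9 and C5 each bear one hydrogen and are joined by a double bond, with C7 and C6 cis across it. A single bond joins C5 to C6. C6 and C8 each bear one hydrogen and are joined by a double bond, and C8 also bears the methyl group, trans to C5 across that double bond. C1 and C8 are the two ends of the carbon chain.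

Which bonds change their order? C1-C7 drops to a single bond. C7-C9 rises to a double bond. C9-C5 drops to a single bond. C5-C6 rises to a double bond. C6-C8 drops to a single bond. No bond breaks, and no atom enters or leaves: reactant and product are isomers.

What is new in the product? C1-C8 closes a ring of six carbon atoms. C1 is now a ring ketone carbon, bonded to C7 and C8 and still double-bonded to its oxygen. C7 bears the tert-butoxy group on a ring double bond. C9, C5 and C6 each keep their one hydrogen. C8 now bears a hydrogen, the methyl group, C6 and C1: it is a stereocentre, drawn in one configuration.

B3LYP-D3(BJ)/def2-SVP for energies, geometries and harmonic frequencies alike, an ideal gas at 298.15 K and 1 atm; in this class one molecule passes through the saddle point, and barriers count from the reactant at its lowest located minimum.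

A Gibbs free energy of activation adds to the electronic barrier the changes in zero-point energy, thermal enthalpy and, times minus the temperature, entropy.

5.3 kcal/mol in electronic energy, 7.5 kcal/mol in free energy: a correction of +2.2 kcal/mol.

One molecule keeps its translation and nearly all its rotation: the entropy term alone comes to +3.0 kcal/mol.

66 reactions counted for the class: a median correction of +1.3 kcal/mol, four in five between +0.7 kcal/mol and +2.1 kcal/mol; here it lies over that range.

What to try on a further reaction of the class: add 1.3 kcal/mol, allow a margin of 0.8 kcal/mol; at least four cases in five stayed inside that.

Here: 5.3 kcal/mol plus 1.3 kcal/mol makes 6.6 kcal/mol, against 7.5 kcal/mol computed: 0.9 kcal/mol apart, outside the margin.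

How often such an estimate holds was counted on some computed cases of the class; for further cases it may hold less often.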